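Where along its path does the saddle point of the step `O=C(c1ccc([C:1]2=[CH:3][C:6](=[O:7])[C:2](=[O:8])[O:9]2)cc1)C(F)(F)F>>O=C(c1ccc([C:1]([CH:3]=[C:6]=[O:7])=[O:9])cc1)C(F)(F)F.[C-:2]#[O+:8]` lie, and how does that place stand among the steps of its class?

The bonds that have to be broken are O9-C2 and C2-C6, and between the labelled atoms no new connection is made. As drawn, O9-C1, C2-O8, C6-C3 and C3-C1 each change their bond type. The step drawn here, read from left to right, is a loss of carbon monoxide from a furan-2,3-dione to an alpha-oxoketene.

The reactant `[O:7]=[C:6]1[CH:3]=[C:1](c2ccc(C(=O)C(F)(F)F)cc2)[O:9][C:2]1=[O:8]` holds a five-membered ring of four carbons and one oxygen. Going round that ring from the ring oxygen O9, the atoms are C1, C3, C6 and C2, and C2 is bonded back to O9. C1 and C3 share the carbon-carbon double bond of the ring, and C3 bears one hydrogen. C6 is a ketone carbon with the oxygen O7 outside the ring. C2 is the carbonyl carbon of a cyclic ester: it carries O8 as its carbonyl oxygen and O9 as its ring oxygen. The two carbonyl groups stand on neighbouring atoms, joined by C2-C6. C1 bears a benzene ring, and para to C1 that benzene ring carries a carbonyl group with a trifluoromethyl group on it. These groups on the benzene ring keep all their bonds as drawn.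

Now the step itself. O9-C2 breaks, O9 then stays on C1 alone, and O9-C1 rises to a double bond. C2-C6 breaks as well, in the same step, and C2 departs with O8. C2-O8 goes from the double bond of the ring carbonyl to the triple bond drawn for the small product, carbon monoxide `[C-]#[O+]`. On the remaining chain of three carbons, C6-C3 rises to a double bond and C3-C1 drops to a single bond. C6 stays bonded to O7 and C3 keeps its hydrogen. One molecule thus gives two, and the ring is gone. The larger product is the open-chain alpha-oxoketene `[O:7]=[C:6]=[CH:3][C:1](=[O:9])c1ccc(C(=O)C(F)(F)F)cc1`, in which C1 is a ketone carbon between the benzene ring and C3, and C6 is the central carbon of the ketene unit.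

How far a bond has come means the share that it has made of its change in Wiberg bond order between the path's two ends; energies are electronic, at B3LYP-D3(BJ)/def2-SVP, in the gas phase, counted from the minimum at the reactant end of the path. 27.7 kcal/mol is the barrier, +18.3 kcal/mol the reaction energy. The saddle point in numbers: O9-C2 2.08 Å (bond order 0.24) and C2-C6 2.06 Å (bond order 0.37). On the mean the two breaking bonds have come 67% of their way at the saddle point; the 158 steps of its class computed alike show a median of 69%, eight of ten between 65% and 74%: this step lies inside that span. Cut in two at their median reaction energy, +18.8 kcal/mol, these steps part so: the less uphill half has its saddle points at a median of 67%, the other half at 72%: in this class the bonds have come less far at the saddle points of the less uphill steps; this step is of the less uphill half. Its class beside two others computed alike, in the order of their median reaction energies; each gives that median and the median of how far the bonds have come at the saddle points: an epoxidation of an alkene by a peracid (the Prilezhaev reaction), 120 steps: -52.6 kcal/mol, 28%; a 1,3-dipolar cycloaddition of a nitrone to an alkene, 415 steps: -20.9 kcal/mol, 39%; this step's class, 158 steps: +18.8 kcal/mol, 69%. Over the steps of this step's class the bond in O9-C2's place is the further along at the saddle point in 78 of every 100, the one in C2-C6's place in 0; in 22 the two are level or no call can be made; in this step O9-C2 is the further along. On a next step of this step's class allow for 5 points to either side of the class's median: eight of ten or more of its steps lie within that; less far the less uphill that next step is.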